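Let us put on the board what the forecaster could see, and what not. It had the two reactants, `C/[C:5]([N:1]=[CH2:2])=[CH:9]\O` and methane `[CH4:4]`, the product `C/[C:5](=[N:1]/[CH2:2][CH3:4])[CH2:9]O`, and the list of bonds that change. It had no geometry of the saddle point and no energy.

We read the drawing ourselves to begin with. In the reactant C2 is double-bonded to N1, N1 is single-bonded to C5, and C5 is double-bonded to C9. C5 carries a methyl group and C9 the hydroxyl group. Between reactants and product C9-H4 forms, C2-C4 forms and C4-H4 breaks. C2-N1 drops to a single bond, C5-N1 rises to a double bond, and C9-C5 drops to a single bond. The reacting atoms H4, C4, C2, N1, C5 and C9 form a ring of six atoms at the transition state.

Now the reasoning from the structures alone. The forecaster reasoned that methane would decide the height of the barrier. It thought that the carbon-hydrogen bond of methane is strong and unpolarised, and that the methane carbon has no orbital ready for a new partner. The forecaster held that the hydroxyl and methyl groups should help C9 to take up the hydrogen (probably a mistake for the hydroxyl, which as a π donor enriches C5 rather than C9), and that the nitrogen should make C2 a usable electrophilic end. It expected neither effect to make up for the reluctance of methane. For the geometry, the forecaster pictured the hydrogen as shared between its two carbons, with C9-H4 expected to be still long. The new carbon-carbon contact was expected to be only weakly made. The forecaster judged that the product side would be the more stable one, and it guessed a central transition state.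

We turn to the calculation, geometry before energy. The saddle point shows 1.34 Å for C9-H4 and 2.31 Å for C2-C4 and 1.45 Å for C4-H4 at the transition state. To say how much bonding these distances carry we need a convention: the bond orders are of Wiberg's kind, in the IAO basis and the charges are IAO charges, at B3LYP-D3(BJ)/def2-SVP on the data set's geometries. With it, the calculation gives a C9-H4 bond order of 0.50 at the transition state, a C2-C4 bond order of 0.40 and a C4-H4 bond order of 0.42. On how far each has come: C9-H4 has made 53% of its change in bond order, and C2-C4 has made 39% of its change in bond order. For the bond of methane, C4-H4 has made 57% of its change in bond order. Over the set, the three forming and breaking bonds have made 50% of their change in bond order on average. For the two bonds to the hydrogen: at the transition state, C4-H4 and C9-H4 are about equally far along. The three bonds of the nitrogen-containing chain show a C2-N1 bond order of 1.49 at the transition state, a C5-N1 bond order of 1.45 and a C9-C5 bond order of 1.26. The calculation also gives a synchronicity of 0.90 at the transition state.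

How high is the saddle point? A word on bookkeeping: barriers are counted from the separate reactants, each as the data set optimised it on its own; unless something else is named they are given in electronic energy, in the gas phase, at B3LYP-D3/TZVP. The energies are the RGD1 data set's own, at B3LYP-D3/TZVP; the set assigned the saddle point to this reaction with a trained classifier and reports no path followed from it at a DFT level; bond orders and charges are ours, at B3LYP-D3(BJ)/def2-SVP on the data set's geometries. For the forward step the calculation gives a 56.1 kcal/mol barrier in electronic energy at B3LYP-D3/TZVP in the gas phase (above the separate reactants, each as the data set optimised it on its own). Between the two sides it gives a reaction energy of -15.4 kcal/mol in electronic energy at B3LYP-D3/TZVP in the gas phase (between the molecules of the two sides, each as the data set optimised it on its own). For the back reaction it gives a reverse barrier of 71.5 kcal/mol in electronic energy at B3LYP-D3/TZVP in the gas phase (above the product as the data set optimised it on its own).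

Now we go down the board guess by guess. On the barrier: the blind forecast of 48.0 kcal/mol for the barrier in electronic energy at B3LYP-D3/TZVP in the gas phase (above the separate reactants, each as the data set optimised it on its own) came out 8.1 kcal/mol too low. On the new bond to hydrogen: the blind forecast of 1.50 Å for C9-H4 at the transition state came out 0.16 Å too long. On the new carbon-carbon bond: the forecast of 2.20 Å for C2-C4 came out 0.11 Å too short, which counts as a hit. On the position of the saddle point: the blind forecast that the transition state would be central holds: this is a central transition state.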